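The forecaster worked from the structures, the bonds that change, the level and the medium. It had no distances, no bond orders and no energies. What it could not see was where each bond would stand at the transition state, or how high that point would lie. The reaction before it was this: `COC(OC)[CH2:9][S:7][S@:1](C(C)C)=[O:3]>>COC(OC)[CH:9]=[S:7].CC(C)[S:1][OH:3]`.

The step drawn here, read from left to right, is a syn elimination of a thiosulfinate over five centres, giving a thiocarbonyl compound and a sulfenic acid.

On the left, C9 bears H9, a second hydrogen, S7 and the dimethoxymethyl group. S7 is joined to S1, and S1 carries O3 and an isopropyl group. On the right, C9 and S7 make up the thiocarbonyl group, while S1, O3 and H9 sit in the other product. H9-O3 forms, and H9-C9 and S7-S1 break. C9-S7 rises to a double bond, and S1-O3 drops to a single bond. At the transition state, the reacting atoms H9, O3, S1, S7 and C9 form a ring of five atoms.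

The forecaster pictured O3 pulling H9 off C9 as S7-S1 let go. The forecaster argued that a weak sulfur-sulfur bond would make the breaking part cheaper. That bond should stretch at small energetic cost, which would lower the barrier. The two acetal oxygens should make the hydrogen on C9 somewhat more acidic. The new carbon-sulfur double bond was thought to be a poor pi bond, and the pull toward the product should be weak. From a hydrogen in mid-transfer and a partly broken S7-S1 the forecaster concluded that the transition state would be central. The forecaster guessed a figure for the barrier and a length at the transition state for each of H9-O3 and S7-S1.

Where does the hydrogen stand on its way from C9 to O3? On the carbon side, H9 begins with an H9-C9 distance of 1.11 Å at the reactant end of the path, and then comes an H9-C9 distance of 1.42 Å at the transition state. On the oxygen side, the finished bond has an H9-O3 distance of 0.99 Å at the product end of the path, set beside an H9-O3 distance of 1.19 Å at the transition state. The forecast of 1.35 Å for H9-O3 came out 0.16 Å too long.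

The sulfur-sulfur bond is the next to ask about. In the calculation, S1 and S7 begin with an S7-S1 distance of 2.23 Å at the reactant end of the path, and then comes an S7-S1 distance of 2.56 Å at the transition state. The forecast of 2.55 Å for S7-S1 came out 0.01 Å too short, which counts as a hit.

Distances alone leave open what the electrons have done, and bond orders speak to that. By bond order is meant the Wiberg bond order in the IAO basis, by charge the IAO charge, at B3LYP-D3(BJ)/def2-SVP. The saddle point carries an H9-O3 bond order of 0.49 at the transition state, an H9-C9 bond order of 0.39 and an S7-S1 bond order of 0.44. Beside these stand a C9-S7 bond order of 1.37 and an S1-O3 bond order of 1.09. Set against the two ends of the path, H9-O3 stands at 61% of its change in bond order, and H9-C9 stands at 57% of its change in bond order. For the sulfur pair, S7-S1 stands at 49% of its change in bond order. The three forming and breaking bonds have made 56% of their change in bond order on average. The path runs in one stage, with a synchronicity of 0.94 at the transition state. The blind forecast that the transition state would be central holds: this is a central transition state.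

There remains the question of energy. What follows is electronic energy at ωB97M-V/def2-TZVP on geometries from B3LYP-D3(BJ)/def2-SVP in the gas phase, with each barrier counted from the minimum at the reactant end of the path, wherever nothing else is named. The step as a whole comes out with a reaction energy of 17.0 kcal/mol at ωB97M-V/def2-TZVP//B3LYP-D3(BJ)/def2-SVP in the gas phase, in electronic energy, between the minima at the two ends of the path. The climb to the transition state comes out as a barrier of 27.8 kcal/mol at ωB97M-V/def2-TZVP//B3LYP-D3(BJ)/def2-SVP in the gas phase, in electronic energy, above the minimum at the reactant end of the path. The blind forecast of 25.0 kcal/mol for the barrier in electronic energy above the minimum at the reactant end of the path at ωB97M-V/def2-TZVP//B3LYP-D3(BJ)/def2-SVP in the gas phase came out 2.8 kcal/mol too low.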